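`[CH2:3]=[N+:8]=[N-:1].COC(=O)[C:9](SC)=[CH2:4]`

The bonds change in a ring of five atoms: C3, N8 and N1 from one partner, C4 and C9 from the other. The three-atom partner is `[CH2:3]=[N+:8]=[N-:1]`, a chain with a methylene end at C3, a formally positive N8 in the middle and a formally negative N1 at the other end. The two-atom partner is `COC(=O)[C:9](SC)=[CH2:4]`, an alkene whose C9 carries both a methylsulfanyl group and a methyl ester group, while C4 is a plain methylene end.

The product is `COC(=O)[C@:9]1(SC)[CH2:3][N:8]=[N:1][CH2:4]1`. Read against the starting structures, it has two new bonds: C3-C9 forms and N1-C4 forms. Inside the ring, C3-N8 drops to a single bond and C9-C4 drops to a single bond. N8 and N1 stay joined and are drawn with a double bond in the product, and the formal charges on both nitrogen atoms are gone. The substituted carbon C9 ends up bonded to four neighbours apart from hydrogen: C3, C4, sulfur and the ester carbon.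

Three things are open. How long are the two new contacts at the reactant end of the path, and what has been paid in energy there? Where does the top of the path lie, and how high is it? Do the two new bonds close as a pair, or does one wait for the other?

Two conventions are needed to read what comes. On energies, unless something else is named, an energy here is an electronic energy at B3LYP-D3(BJ)/def2-SVP in the gas phase, and a barrier is counted from the complex of the two partners. On the electronic measures, bond orders are Wiberg bond orders in the IAO basis and charges are IAO charges.

Start at the reactant end, and look at the two gaps across the ring, from the methylene end C3 to the substituted C9 and from the terminal N1 to the methylene end C4. In the calculation, 2% into the stretch of the path in which the bonds change, the electronic energy at B3LYP-D3(BJ)/def2-SVP in the gas phase stands at 5.3 kcal/mol above the complex of the two partners; C3-C9 is 2.79 Å long (bond order 0.05), N1-C4 is 2.59 Å long (0.07).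

The next thing to ask is where along this stretch the energy tops out. According to the computed path, the transition state comes at 47% of the stretch of the path in which the bonds change.

How high is that top? The geometry's own level gives a barrier of 15.3 kcal/mol in electronic energy above the complex of the two partners at B3LYP-D3(BJ)/def2-SVP in the gas phase. A single-point energy on the same structures yields a barrier of 16.1 kcal/mol in electronic energy above the complex of the two partners at ωB97M-V/def2-TZVP//B3LYP-D3(BJ)/def2-SVP in the gas phase.

Now move past the top toward the product side and look again at the same two gaps, and at how much bond order each contact holds. There, 74% into the stretch of the path in which the bonds change, the electronic energy at B3LYP-D3(BJ)/def2-SVP in the gas phase stands at 3.5 kcal/mol above the complex of the two partners; C3-C9 is 1.94 Å long (bond order 0.70), N1-C4 is 1.83 Å long (0.75).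

What remains is the question of sequence. One new bond joins carbon to carbon at the carbon bearing both substituents; the other joins nitrogen to carbon at the unsubstituted end of the alkene. Does either of them close while the other is still open? Each bond's progress can be followed over the whole stretch, and by that measure along the path N1-C4 and C3-C9 change together.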